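`C[N:2]=[N+:7]=[N-:3].COC(=O)[C:4](OC(C)=O)=[CH2:1]`

Which bonds have to be made and broken when this azide meets this alkene, and what barrier does the step have?

The bonds to look at are N2-C1 and N3-C4, the two to be made, and C1-C4 and N2-N7, which each drop to a single bond, and all four can be read off the labelled drawing: `C[N:2]=[N+:7]=[N-:3].COC(=O)[C:4](OC(C)=O)=[CH2:1]>>COC(=O)[C@@:4]1(OC(C)=O)[N:3]=[N:7][N:2](C)[CH2:1]1`.

The step drawn here, read from left to right, is a 1,3-dipolar cycloaddition of an azide to an alkene.

The left side of the drawing holds two molecules. One is methyl azide, a chain of three nitrogens: N2 carries the methyl group, N7 stands in the middle with a formal plus charge, and N3 stands at the open end with a formal minus charge. The other is an alkene whose double bond joins C1 and C4. C1 is a methylene end with two hydrogens and no other substituent. C4 carries two groups: an acetoxy group, bound through its oxygen, and a methyl ester group, bound through its carbonyl carbon.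

The reacting atoms of the azide are its two ends, N2 and N3, and those of the alkene are C1 and C4. N2 pairs with C1, the methylene end, and N3 pairs with C4, the carbon with the two groups. C1 and C4 stay joined, and the three nitrogens stay in one chain. N7-N3 is drawn as a double bond on both sides of the arrow.

What is new in the product is a five-membered ring of C1, C4, N3, N7 and N2, with the formal charges gone. N2 now bears the methyl group, N7 and C1. C1 bears its two hydrogens, N2 and C4. C4 bears N3, C1, the acetoxy group and the ester group, and it is a stereocentre in the drawn product.

B3LYP-D3(BJ)/def2-SVP for energies, geometries and harmonic frequencies alike, ideal gases at 298.15 K and 1 atm each; in this class two molecules meet at the saddle point, and barriers count from the separated molecules.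

From electronic to Gibbs free energy a barrier adds three changes: zero-point energy, thermal enthalpy, and entropy times minus the temperature.

10.2 kcal/mol in electronic energy, 24.6 kcal/mol in free energy: a correction of +14.4 kcal/mol.

Two molecules become one unit at the saddle point, so free motion turns into vibration: the entropy term alone comes to +13.8 kcal/mol.

470 reactions counted for the class: a median correction of +13.9 kcal/mol, four in five between +12.9 kcal/mol and +15.1 kcal/mol; here it lies inside that range.

A margin of 1.2 kcal/mol around the electronic barrier plus 13.9 kcal/mol took in at least four in five of these reactions: keep it for a further reaction.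

Here: 10.2 kcal/mol plus 13.9 kcal/mol makes 24.1 kcal/mol, against 24.6 kcal/mol computed: 0.5 kcal/mol apart, inside the margin.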